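What does this step do to its atoms, and how should its reaction energy be read?

Start with what the drawing puts on the reacting atoms: in `C[C:5](=[CH2:9])[CH-:8][N+:3](C(F)(F)F)=[CH2:4]>>C[C:5]1=[CH:8][N:3](C(F)(F)F)[CH2:4][CH2:9]1`, N3 carries a trifluoromethyl group and the formal positive charge, C8 carries the formal negative charge and a single hydrogen, and C5 carries a methyl group. The step drawn here, read from left to right, is a 1,5-electrocyclisation of a C-vinyl azomethine ylide.

The left side is one open-chain molecule, neutral overall, and C4 and C9 are the two ends of its reacting chain of five atoms. Each end is a methylene carbon held by a double bond, C4 to N3 and C9 to C5. The right side is also one molecule, a neutral five-membered ring with a single nitrogen in it. The new bond on the product side is C4-C9, which joins the two methylene ends. The drawing breaks no bond outright. N3-C4 drops to a single bond, and C5-C9 drops to a single bond. C8-C5 rises to a double bond inside the ring. Both formal charges are gone on the right side: N3 and C8 are neutral there.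

In this class one molecule becomes another; the level is B3LYP-D3(BJ)/def2-SVP in the gas phase, for geometries and harmonic frequencies too; the two reaction energies told here are taken between the reactant and the product, each at its lowest located minimum, as the product side's energy less the reactant side's; each species counts as an ideal gas at 1 atm, 298.15 K. A correction of +3.2 kcal/mol leads from this step's reaction energy of -52.9 kcal/mol in electronic energy to -49.7 kcal/mol in free energy. By itself the entropy term is +1.6 kcal/mol: no molecule is gained or lost, so little free motion is traded for vibration or back; zero-point energy and thermal enthalpy make up the other +1.6 kcal/mol of the correction. Class aside, over 14,077 computed steps in which one molecule becomes another, none larger than 26 non-hydrogen atoms, 0.0 kcal/mol is the median correction, and from -1.7 kcal/mol to +2.8 kcal/mol lie four in five; where no class is known, nothing is added to the electronic reaction energy; keep a margin of 2.8 kcal/mol. Among 124 counted steps of this class the median correction is +2.7 kcal/mol; +2.1 kcal/mol to +3.2 kcal/mol holds four in five; this step lies at the upper end of that range. Knowing the class sharpens the estimate: add 2.7 kcal/mol to the electronic reaction energy of a further step to reach the one in free energy, margin 0.6 kcal/mol, that range's farthest reach from its median; what the margin covers is the correction's spread, not the error of a reaction energy. Here the rule by the count of molecules leaves -52.9 kcal/mol as it stands, and the calculation gives -49.7 kcal/mol: a gap of 3.2 kcal/mol, outside that rule's margin of 2.8 kcal/mol. The class's rule on this step: -52.9 kcal/mol plus 2.7 kcal/mol gives -50.2 kcal/mol, 0.5 kcal/mol from the computed -49.7 kcal/mol, inside the class's margin of 0.6 kcal/mol; of the two the class's rule lands nearer.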